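A: What can be said about this barrier before anything is computed for this molecule?

B: Begin with the drawings. What is the reactant?

A: It is `C[C:6](C)([O:8]N)[C:1](C)(N)[CH3:5]`. C1 and C6 are neighbours. C6 bears the oxygen O8, which itself holds an amino group. C1 bears an amino group and the carbon C5.

B: And the product?

A: It is `C[C:6](C)([CH3:5])[C@:1](C)(N)[O:8]N`. O8 now sits on C1, and C5 sits on C6. The two substituents have changed places across the bond that joins C1 and C6.

B: List the bonds.

A: C1-C5 breaks and C6-O8 breaks. C6-C5 forms and C1-O8 forms. The reacting atoms C1, C5, C6 and O8 form a ring of four atoms at the transition state.

B: Then we need relatives with the same bond changes.

A: I have them at hand. What do the members share?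

What makes these reactions one class: C6-C5 and C1-O8 form, and C1-C5 and C6-O8 break; one reactant molecule; the RGD1 data set, computed anew at B3LYP-D3(BJ)/def2-SVP. Nothing else is shared by rule.

The numbers of the class are counted over the 57 reactions of this class from the RGD1 data set that we have computed anew, each with a path of our own that joins its two ends.

B: Before you quote an energy, say how the energies are meant.

A: The convention is this: unless something else is named, an energy here is an electronic energy at ωB97M-V/def2-TZVP on geometries from B3LYP-D3(BJ)/def2-SVP in the gas phase, and a barrier is counted from the minimum at the reactant end of the path.

B: How high do the relatives climb?

A: The anchor is a median barrier of the class of 86.7 kcal/mol in electronic energy above the minimum at the reactant end of the path. Toward the bottom of the spread stands a 10th-percentile barrier of the class of 81.9 kcal/mol.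

B: Is the swap worth anything in energy among them?

A: The collection has a median reaction energy of the class of -4.1 kcal/mol in electronic energy.

B: Now turn that into a number for our molecule, with our molecule kept out of the count.

A: Done that way, the class card's estimate of 86.7 kcal/mol for the barrier in electronic energy above the minimum at the reactant end of the path at ωB97M-V/def2-TZVP//B3LYP-D3(BJ)/def2-SVP in the gas phase, made without this reaction, came out 1.9 kcal/mol too high.

B: How good is this kind of estimate over the whole collection?

A: Testing it in the same manner gives a mean absolute error of 4.1 kcal/mol for the card's own estimate of the barrier in electronic energy (the median of the other members), each member left out in turn.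

B: And the molecule's own numbers?

A: Its own path has an 84.8 kcal/mol barrier in electronic energy above the minimum at the reactant end of the path at ωB97M-V/def2-TZVP//B3LYP-D3(BJ)/def2-SVP in the gas phase. From end to end the calculation finds a reaction energy of -3.8 kcal/mol in electronic energy between the minima at the two ends of the path at ωB97M-V/def2-TZVP//B3LYP-D3(BJ)/def2-SVP in the gas phase.

B: Now the geometry of the four-atom ring. How far apart are the migrating atoms and their old and new partners?

A: The optimised saddle point shows lengths of 2.17 Å for C6-C5 and 2.48 Å for C1-O8 and 2.18 Å for C1-C5 and 2.20 Å for C6-O8 at the transition state.

B: Was that foreseeable from the relatives? Take the forming bonds.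

A: For the carbon-carbon one, the class card's estimate of 2.15 Å for C6-C5 at the transition state, made without this reaction, came out 0.02 Å too short. For the one to oxygen, the class card's estimate of 2.38 Å for C1-O8 at the transition state, made without this reaction, came out 0.10 Å too short.

B: And the breaking bonds?

A: For the carbon migrant, the class card's estimate of 2.23 Å for C1-C5 at the transition state, made without this reaction, came out 0.05 Å too long. For the oxygen migrant, the class card's estimate of 2.17 Å for C6-O8 at the transition state, made without this reaction, came out 0.03 Å too short.

B: Distances of different bond types are awkward to set against one another. Is there another yardstick for progress?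

A: There is: by bond order is meant the Wiberg bond order in the IAO basis, at B3LYP-D3(BJ)/def2-SVP.

B: Which of the two new bonds has come further on that yardstick?

A: By that count, at the transition state, C6-C5 is further along than C1-O8.

B: And where on the path does the saddle point lie?

A: By the calculation, the transition state is central.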